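B: What does this step cost, and where does it finish?

A: Here it is as drawn: `C(N1CCCC1)CCOc1ccc(/C=C/c2cc(c(OC[CH:7]=[CH2:1])[c:8]n2C)=O)cc1>>[CH2:1]1[c:8]2c(OC[CH:7]1)c(=O)cc(/C=C/c1ccc(cc1)OCCCN1CCCC1)n2C`. The drawing shows a closure of a six-membered ring by an aryl radical onto an allyl group.

B: Which bonds change?

A: C1-C8 forms between C8, the ring carbon that carries the radical, and C1, the terminal carbon of the allyl group. C1-C7 becomes a single bond. In the product, C7 carries the radical.

B: What sits next to the reacting atoms?

A: C8 has two ring neighbours: the nitrogen with its methyl group, and the carbon that bears the ether oxygen. C7 is tied to that oxygen through a methylene group. The long arm with the pyrrolidine ring stands on the far side of the nitrogen.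

B: How far apart are C1 and C8 at the saddle point, and has C1-C7 stretched there?

A: The reactant has C1-C7 at 1.32 Å at the reactant end. The transition state shows C1-C8 at 2.32 Å in the transition structure, alongside a C1-C7 distance of 1.34 Å at the transition state. The product has C1-C8 measuring 1.51 Å at the product end of the path, alongside a C1-C7 distance of 1.48 Å at the end of the path.

B: And the energies?

A: On those, counting starts at the path's first minimum, with gas-phase free energy (low modes after Grimme, 298 K, 1 atm). Behind the energies and coordinates stands a neural network potential, OrbMol v2.

B: How high is the step, then?

A: Closing the ring carries a barrier that comes to 7.7 kcal/mol. The path was followed from one initial conformer.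

B: And where does it finish?

A: The calculation returns a reaction energy that comes to -33.8 kcal/mol between the minima at either end. The potential aims to copy ωB97M-V with def2-TZVPD.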